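The question is how far the barrier of the step `C[S@:3]([CH2:5][CH:2]=[CH2:9])=[N:1]S(=O)(=O)CC#N>>C[S:3][N:1](S(=O)(=O)CC#N)[CH2:9][CH:2]=[CH2:5]` differs from one level of theory to another.

S3 carries a methyl group, the allyl chain through its methylene end C5, and a double bond to N1. N1 in turn carries a sulfonyl group, and the sulfonyl sulfur bears a methylene group with a cyano group on it. Within the allyl chain, C5 is joined to C2 by a single bond, and C2 is joined to the terminal C9 by a double bond. On the right of the arrow, N1 holds the sulfonyl group, S3 with its methyl group, and the chain, now through C9, while the double bond of the chain stands between C2 and C5. So C9-N1 forms and C5-S3 breaks. C2-C5 gains double-bond character, and C9-C2 and S3-N1 each drop to a single bond. The step drawn here, read from left to right, is a [2,3] rearrangement of an allyl sulfilimine to an N-allyl sulfenamide.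

The saddle point and the minima on both sides of it were optimised at B3LYP-D3(BJ)/def2-SVP, and each other level is a single point on those structures. What does each of those levels do to the barrier, and how high is the barrier at each? What does the reaction energy come to at each? Here the level is B3LYP-D3(BJ)/def2-SVP in the gas phase, energies are told in electronic energy and a barrier is measured from the reactant at its lowest located minimum, save where something else is named.

Take the change of basis set first: from B3LYP-D3(BJ)/def2-SVP to B3LYP-D3(BJ)/6-31G(d)//B3LYP-D3(BJ)/def2-SVP the barrier, counted from the reactant at its lowest located minimum, moves by 0.2 kcal/mol: the two values count as about the same; both barriers are in electronic energy in the gas phase. The next level brings a new functional and a new basis set: from B3LYP-D3(BJ)/def2-SVP to PBE0-D3(BJ)/def2-TZVP//B3LYP-D3(BJ)/def2-SVP the barrier, counted from the reactant at its lowest located minimum, rises by 8.3 kcal/mol; both barriers are in electronic energy in the gas phase. With that basis set and another functional, from B3LYP-D3(BJ)/def2-SVP to ωB97M-V/def2-TZVP//B3LYP-D3(BJ)/def2-SVP the barrier, counted from the reactant at its lowest located minimum, rises by 11.6 kcal/mol; both barriers are in electronic energy in the gas phase. For the last level of the series, from B3LYP-D3(BJ)/def2-SVP to ωB97X-D/6-311+G(d,p)//B3LYP-D3(BJ)/def2-SVP the barrier, counted from the reactant at its lowest located minimum, rises by 6.7 kcal/mol; both barriers are in electronic energy in the gas phase.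

Now the barriers themselves, in the same order of levels. With the saddle point and the minima on both sides kept as optimised at B3LYP-D3(BJ)/def2-SVP, the barrier in electronic energy above the reactant at its lowest located minimum in the gas phase comes to 10.7 kcal/mol at B3LYP-D3(BJ)/def2-SVP, 10.9 kcal/mol at B3LYP-D3(BJ)/6-31G(d), 19.0 kcal/mol at PBE0-D3(BJ)/def2-TZVP, 22.3 kcal/mol at ωB97M-V/def2-TZVP and 17.4 kcal/mol at ωB97X-D/6-311+G(d,p).

The reaction energies remain, again in that order. The step comes with a reaction energy of -23.5 kcal/mol between the reactant and the product, each at its lowest located minimum, in electronic energy at B3LYP-D3(BJ)/def2-SVP in the gas phase. Next stands a reaction energy of -20.8 kcal/mol between the reactant and the product, each at its lowest located minimum, in electronic energy at B3LYP-D3(BJ)/6-31G(d)//B3LYP-D3(BJ)/def2-SVP in the gas phase. Then come a reaction energy of -11.9 kcal/mol between the reactant and the product, each at its lowest located minimum, in electronic energy at PBE0-D3(BJ)/def2-TZVP//B3LYP-D3(BJ)/def2-SVP in the gas phase and a reaction energy of -13.7 kcal/mol between the reactant and the product, each at its lowest located minimum, in electronic energy at ωB97M-V/def2-TZVP//B3LYP-D3(BJ)/def2-SVP in the gas phase. The series closes with a reaction energy of -21.7 kcal/mol between the reactant and the product, each at its lowest located minimum, in electronic energy at ωB97X-D/6-311+G(d,p)//B3LYP-D3(BJ)/def2-SVP in the gas phase.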